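`CC(C)[C:1](C)=[C:5]=O.C1CC1[CH:3]=[O:9]`

On the terminal carbon C1 of the ketene `CC(=C=O)C(C)C` sit a methyl and an isopropyl group; in the ketene `COC(C)=C=O` the same atom carries a methyl and a methoxy group. Both ketenes meet the aldehyde `[O:9]=[CH:3]C1CC1`, whose carbonyl carbon C3 bears a cyclopropyl ring. The labelled reaction of the isopropyl member is `CC(C)[C:1](C)=[C:5]=O.C1CC1[CH:3]=[O:9]>>CC(C)[C@@:1]1(C)[C:5](=O)[O:9][C@@H:3]1C1CC1`, and C1-C3 and C5-O9 are its two new bonds; the methoxy member forms the same two. The product of the isopropyl member, `CC(C)[C@@:1]1(C)[C:5](=O)[O:9][C@@H:3]1C1CC1`, holds a four-membered ring. The group that varies stands directly on C1, an atom that gains a bond.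

The forecaster reasoned that the branched isopropyl group would get in the way of the incoming C3 as C1 turns tetrahedral. The forecaster thought that the group would also fight with the methyl on C1. The forecaster argued that the methoxy group would be small where C3 approaches. Its electronegative oxygen should polarize the cumulene and make C5 more receptive to O9. The oxygen lone pair might also support positive character developing at C3. The forecaster expected pi donation into the ketene to offset part of this effect. The forecaster concluded that the methoxy member would have the lower barrier by a moderate gap.

Energies are given in electronic energy at ωB97M-V/def2-TZVP//B3LYP-D3(BJ)/def2-SVP in the gas phase, unless something else is named, and a barrier is counted from the separated molecules. The blind forecast that the methoxy member would have the lower barrier holds: the barrier in electronic energy above the separated molecules at ωB97M-V/def2-TZVP//B3LYP-D3(BJ)/def2-SVP in the gas phase for the isopropyl member, 27.8 kcal/mol, is higher than that for the methoxy member, 22.1 kcal/mol. On the size of that gap, the blind forecast of 2.0 kcal/mol for the gap by which the methoxy member would lie below the other, both barriers taken in electronic energy above the separated molecules at ωB97M-V/def2-TZVP//B3LYP-D3(BJ)/def2-SVP in the gas phase, came out 3.7 kcal/mol too small. Set as one difference, the barrier in electronic energy above the separated molecules at ωB97M-V/def2-TZVP//B3LYP-D3(BJ)/def2-SVP in the gas phase of the isopropyl member lies 5.7 kcal/mol above that of the methoxy member. A second comparison of the two barriers stands beside this one, and the barrier in electronic energy above the separated molecules at B3LYP-D3(BJ)/def2-SVP in the gas phase for the methoxy member, 17.4 kcal/mol, is lower than that for the isopropyl member, 24.2 kcal/mol.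

The group sits on C1, and the inquiry opens at C1-C3. C1-C3 at the transition state of the methoxy member, 2.46 Å, is longer than that bond at the transition state of the isopropyl member, 2.37 Å. C5-O9 is the other new bond. C5-O9 at the transition state of the methoxy member, 1.65 Å, is shorter than that bond at the transition state of the isopropyl member, 1.79 Å. How far have the two bonds come? Bond orders are Wiberg bond orders in the IAO basis, at B3LYP-D3(BJ)/def2-SVP. The mean share of their change in bond order that the two forming bonds have made at the transition state of the methoxy member, 38%, and that at the transition state of the isopropyl member, 34%, are about the same. Bond by bond, C5-O9 is further along than C1-C3 at the transition state of the methoxy member. How evenly do they change? The synchronicity at the transition state of the methoxy member, 0.68, is smaller than that at the transition state of the isopropyl member, 0.84. The transition state is early in both members. At the end of the step, the reaction energy in electronic energy between the separate, relaxed molecules of the two sides at ωB97M-V/def2-TZVP//B3LYP-D3(BJ)/def2-SVP in the gas phase for the isopropyl member, -33.8 kcal/mol, is higher than that for the methoxy member, -40.8 kcal/mol.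

Does the C5-O9 distance at the transition state go along with the barrier in this pair? In this pair the lower barrier in electronic energy above the separated molecules at ωB97M-V/def2-TZVP//B3LYP-D3(BJ)/def2-SVP in the gas phase goes with the shorter C5-O9 distance at the transition state.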